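Student: People quote several barriers for one saddle point, so which number is the barrier of this step?

Tutor: Let us begin with the drawing, and leave the numbers for later: `CC[C:5]#[CH:6].C[BH:1]C>>CC/[CH:5]=[CH:6]/[B:1](C)C`. On the alkyne, C5 carries the ethyl group, and C6 is the terminal carbon with its own hydrogen. On the other side, B1 carries two methyl groups and H1. Two bonds form, C6-B1 and C5-H1, and one breaks, B1-H1. The step drawn here, read from left to right, is a hydroboration of an alkyne by a free monomeric borane, boron and hydrogen adding to one side over four centres.

Now look at what a reader of the structures might think. From the structures alone, the forecaster reasoned that boron would be strongly electrophilic and that the alkyne would be electron rich. It expected the transition state to be reached early. The forecaster concluded that the barrier should be low. For the reaction energy, the forecaster reasoned that the new carbon-hydrogen and carbon-boron bonds would be strong. It expected a strongly exothermic step. It also expected some conjugation between the empty boron orbital and the new double bond of the product.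

Hold on to one idea through everything below: the saddle point stays put while the accounting changes. We need a convention to start with: what follows is electronic energy at ωB97M-V/def2-TZVP on geometries from B3LYP-D3(BJ)/def2-SVP in the gas phase wherever nothing else is named, with each barrier counted from the separated molecules. For this step the calculation finds a 1.0 kcal/mol barrier in electronic energy above the separated molecules at ωB97M-V/def2-TZVP//B3LYP-D3(BJ)/def2-SVP in the gas phase. The blind forecast of 7.0 kcal/mol for the barrier in electronic energy above the separated molecules at ωB97M-V/def2-TZVP//B3LYP-D3(BJ)/def2-SVP in the gas phase was 6.0 kcal/mol too high.

Look next at the start of the path. The two molecules also form a complex, and that complex offers a second zero. From it the path shows a 5.5 kcal/mol barrier in electronic energy above the complex of the two partners at ωB97M-V/def2-TZVP//B3LYP-D3(BJ)/def2-SVP in the gas phase.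

Now take the remaining accounts one at a time. Zero-point energy is the vibrational energy that a molecule keeps even in its lowest state. With it the step has a 3.0 kcal/mol barrier in electronic energy with zero-point energy above the separated molecules at ωB97M-V/def2-TZVP//B3LYP-D3(BJ)/def2-SVP in the gas phase. Enthalpy comes next, and here it yields a 2.0 kcal/mol barrier in enthalpy above the separated molecules at ωB97M-V/def2-TZVP//B3LYP-D3(BJ)/def2-SVP in the gas phase. Then comes free energy, where the step has a 15.0 kcal/mol barrier in free energy (harmonic, 1 atm) above the separated molecules at ωB97M-V/def2-TZVP//B3LYP-D3(BJ)/def2-SVP in the gas phase. The low modes can be treated another way, and that version has a 15.3 kcal/mol barrier in free energy (low modes after Grimme, 1 atm) above the separated molecules at ωB97M-V/def2-TZVP//B3LYP-D3(BJ)/def2-SVP in the gas phase. The standard state is one further choice, and the harmonic version then has a 13.2 kcal/mol barrier in free energy (harmonic, 1 M) above the separated molecules at ωB97M-V/def2-TZVP//B3LYP-D3(BJ)/def2-SVP in the gas phase. With both choices made, the step has a 13.4 kcal/mol barrier in free energy (low modes after Grimme, 1 M) above the separated molecules at ωB97M-V/def2-TZVP//B3LYP-D3(BJ)/def2-SVP in the gas phase.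

So, to your question: each of these figures is a correct barrier of one saddle point, provided its kind and its zero are named.

Last comes where the step leads. The path has a reaction energy of -45.5 kcal/mol in electronic energy between the minima at the two ends of the path at ωB97M-V/def2-TZVP//B3LYP-D3(BJ)/def2-SVP in the gas phase. The step shows a reaction energy of -48.6 kcal/mol in electronic energy between the minima at the two ends of the path at B3LYP-D3(BJ)/def2-SVP in the gas phase. The two sides have a reaction energy of -49.9 kcal/mol in electronic energy between the separate, relaxed molecules of the two sides at ωB97M-V/def2-TZVP//B3LYP-D3(BJ)/def2-SVP in the gas phase. The blind forecast of -35.0 kcal/mol for the reaction energy in electronic energy between the separate, relaxed molecules of the two sides at ωB97M-V/def2-TZVP//B3LYP-D3(BJ)/def2-SVP in the gas phase was 14.9 kcal/mol too high.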